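`c1ccc([N+:1](=[CH2:9])[O-:8])cc1.C[C:4]#[CH:2]>>C[C:4]1=[CH:2][O:8][N:1](c2ccccc2)[CH2:9]1` is the phenyl member and `CC[N+:1](=[CH2:9])[O-:8].C[C:4]#[CH:2]>>CC[N:1]1[CH2:9][C:4](C)=[CH:2][O:8]1` the ethyl member. As drawn, from left to right, either reaction is a 1,3-dipolar cycloaddition of a nitrone to an alkyne.

What stays the same in both reactions is the alkyne, propyne, with its methyl group on C4 and its hydrogen on C2, and the reacting core of the nitrone: C9 is a methylene end joined to N1 by a double bond, and O8 is joined to N1 by a single bond. N1 carries the formal positive charge and O8 the formal negative charge. In both the phenyl member and the ethyl member, two bonds form, C9-C4 and O8-C2, and no bond breaks. C9-N1 drops to a single bond, and the triple bond C4-C2 becomes a double bond. The one group that is changed is the substituent on N1: a phenyl ring in the phenyl member, attached through a ring carbon, and an ethyl group in the ethyl member, attached through its methylene carbon. N1 forms neither new bond, and it stands directly next to C9 and O8, the atoms that do. Each product is a neutral five-membered ring, running N1, C9, C4, C2, O8 and back to N1, with the methyl group on C4, the double bond between C4 and C2, and the changed group still on N1.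

The energies at both levels rest on the geometries optimised at B3LYP-D3(BJ)/def2-SVP; which barrier is the lower is said only for gaps over 1.0 kcal/mol; the barriers are given in electronic energy, in the gas phase; a barrier means, for both members, the height above the separated molecules. For the phenyl member the barrier at B3LYP-D3(BJ)/def2-SVP is 7.8 kcal/mol, for the ethyl member it is 12.0 kcal/mol: the two lie 4.2 kcal/mol apart, and the phenyl member has the lower barrier. At ωB97M-V/def2-TZVP, the phenyl member has a barrier of 13.0 kcal/mol and the ethyl member one of 16.7 kcal/mol; the gap is 3.7 kcal/mol, and the lower barrier is the phenyl member's. The phenyl member's barrier moves by +5.2 kcal/mol from B3LYP-D3(BJ)/def2-SVP to ωB97M-V/def2-TZVP, the ethyl member's by +4.7 kcal/mol; with its sign, as the ethyl member's barrier less the phenyl member's, the gap reads +4.2 kcal/mol and then +3.7 kcal/mol: a move of 0.5 kcal/mol. Over 258 counted pairs, made of 264 reactions of this class, by size, the median move is 4.9 kcal/mol for a barrier and 0.5 kcal/mol for a gap, and eight gaps of ten move by 1.0 kcal/mol or less; the order that is called at B3LYP-D3(BJ)/def2-SVP, in 180 pairs, stands at ωB97M-V/def2-TZVP in 148, is turned round in 1 and is too close to call in 31; this pair is one of those counted. Where a further pair of the class comes in, the gap at ωB97M-V/def2-TZVP is estimated as the gap at B3LYP-D3(BJ)/def2-SVP, plus or minus 1.0 kcal/mol in eight cases of ten; against a gap's 0.5 kcal/mol, a barrier's own median move is 4.9 kcal/mol: twice as much or more; the 1.0 kcal/mol comes from the spread of the gaps' moves and says nothing of the error of either level. Worked on this pair: a move of 0.5 kcal/mol, within the allowance of 1.0 kcal/mol; the order of the two holds, with the phenyl member the lower at B3LYP-D3(BJ)/def2-SVP as at ωB97M-V/def2-TZVP.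

How often such an estimate holds was counted on some computed cases of the class; for further cases it may hold less often.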